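`N[C:2](O[N:9]=[C:4](N)N)=[O:3]`

C2-N9, C4-O3, C2-O3 and C4-N9 are the four bonds to track in `N[C:2](O[N:9]=[C:4](N)N)=[O:3]>>N[C:2]12O[N:9]1[C:4](N)(N)[O:3]2`. The bonds that change in this step: a carbon-nitrogen bond forms, a carbon-oxygen bond forms, a carbon-nitrogen double bond becomes a single bond and a carbon-oxygen double bond becomes a single bond; the members of its class, steps that start from one molecule, drawn from two public data sets and recomputed here, share this pattern. Membership goes by the changing bonds and by which of them share an atom, not by what else the molecule bears; the largest member has 8 non-hydrogen atoms. The reactant is one neutral open-chain molecule with no ring. C2 is a carbonyl carbon: it carries an amino group, the double bond to O3 and a single bond to an unlabelled oxygen. That linking oxygen joins C2 to N9. N9 has no hydrogen and bears the linking oxygen and the double bond to C4. C4 carries two amino groups besides N9. Read along the chain, O3, C2, the linking oxygen, N9 and C4 stand in a row. C2-N9 forms across the linking oxygen and closes a three-membered ring of C2, that oxygen and N9. C4-O3 forms between the two ends of the row and closes a four-membered ring of C2, N9, C4 and O3. C2-O3 drops to a single bond, and C4-N9 drops to a single bond. The two new rings of the product share the C2-N9 bond. C2 now bears its amino group, both oxygens and N9; C4 bears its two amino groups, N9 and O3; N9 has three single bonds, and O3 has two. Gas phase, electronic energies, barriers from the minimum at the reactant end of the path; the geometries come from B3LYP-D3(BJ)/def2-SVP. Between M06-2X/def2-TZVP and ωB97M-V/def2-TZVP this step's barrier moves by -1.5 kcal/mol: from 55.6 kcal/mol to 54.1 kcal/mol. That move has a median of -1.5 kcal/mol in its class (36 steps computed alike) and runs from -2.5 kcal/mol to -0.4 kcal/mol in eight of ten: this step lies inside that span. To estimate the barrier at ωB97M-V/def2-TZVP of a next step computed alike, take its barrier at M06-2X/def2-TZVP, add the median of the class and keep 1.1 kcal/mol as allowance; eight of ten or more of the counted steps lay inside. If nothing is added, this step's barrier at M06-2X/def2-TZVP is 1.5 kcal/mol off the one at ωB97M-V/def2-TZVP; the class's median added gives a sum of 54.1 kcal/mol, 0.0 kcal/mol away: within the allowance. The 36 steps counted include this step.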